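`Fc1cccc([B:6](c2cccc(F)c2)[CH2:2][C:5]#[N:3])c1`

Boron, B6, carries two fluorophenyl rings and a methylene carbon, C2, and C2 in turn carries the cyano group, in which C5 is triple-bonded to N3. The chain B6, C2, C5, N3 thus ends in a nitrogen with no further substituent. As drawn, the step is `Fc1cccc([B:6](c2cccc(F)c2)[CH2:2][C:5]#[N:3])c1>>Fc1cccc([B:6](c2cccc(F)c2)[N:3]=[C:5]=[CH2:2])c1`. The step drawn here, read from left to right, is a 1,3 shift of boron from carbon to nitrogen in alpha-boryl nitriles. In the same step the B6-N3 bond forms, B6-C2 breaks, and C2-C5 rises to a double bond, which leaves C2 as a methylene end on the product.

How high is the saddle point between these two structures? How far does that figure move from one kind of energy to the next? And how far does it move from one level to the next, on unchanged geometries? What follows is electronic energy at ωB97M-V/def2-TZVP on geometries from B3LYP-D3(BJ)/def2-SVP in the gas phase wherever nothing else is named, with each barrier counted from the reactant at its lowest located minimum. For this saddle point the calculation finds a barrier of 26.9 kcal/mol above the reactant at its lowest located minimum, in electronic energy at ωB97M-V/def2-TZVP//B3LYP-D3(BJ)/def2-SVP in the gas phase.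

Now the kinds of energy, starting from that bare electronic figure. With zero-point energy included, the step has a barrier of 25.9 kcal/mol above the reactant at its lowest located minimum, in electronic energy with zero-point energy at ωB97M-V/def2-TZVP//B3LYP-D3(BJ)/def2-SVP in the gas phase. Enthalpy is the next kind, and it gives a barrier of 25.4 kcal/mol above the reactant at its lowest located minimum, in enthalpy at ωB97M-V/def2-TZVP//B3LYP-D3(BJ)/def2-SVP in the gas phase. On the geometry's own footing, going from electronic energy to enthalpy at B3LYP-D3(BJ)/def2-SVP in the gas phase lowers the barrier, counted from the reactant at its lowest located minimum, by 1.5 kcal/mol. Free energy comes next, and its harmonic treatment gives a barrier of 27.0 kcal/mol above the reactant at its lowest located minimum, in free energy (harmonic, 1 atm) at ωB97M-V/def2-TZVP//B3LYP-D3(BJ)/def2-SVP in the gas phase. Treating the low modes after Grimme gives a barrier of 26.6 kcal/mol above the reactant at its lowest located minimum, in free energy (low modes after Grimme, 1 atm) at ωB97M-V/def2-TZVP//B3LYP-D3(BJ)/def2-SVP in the gas phase. The standard state of a dissolved species is the fixed reference concentration to which its free energy is referred, just as a gas is referred to a fixed pressure. Changing the standard state gives a barrier of 27.0 kcal/mol above the reactant at its lowest located minimum, in free energy (harmonic, 1 M) at ωB97M-V/def2-TZVP//B3LYP-D3(BJ)/def2-SVP in the gas phase and, with the Grimme treatment, a barrier of 26.6 kcal/mol above the reactant at its lowest located minimum, in free energy (low modes after Grimme, 1 M) at ωB97M-V/def2-TZVP//B3LYP-D3(BJ)/def2-SVP in the gas phase.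

The level of theory is the last thing varied, with the structures held as they are. Keeping the structures of the saddle point and of the minima on both sides as B3LYP-D3(BJ)/def2-SVP gave them, the barrier in electronic energy above the reactant at its lowest located minimum in the gas phase is 28.0 kcal/mol at B3LYP-D3(BJ)/def2-SVP, 26.0 kcal/mol at M06-2X/6-311+G(d,p), 28.7 kcal/mol at ωB97X-D/def2-TZVP and 26.9 kcal/mol at ωB97M-V/def2-TZVP. Taken one at a time against the geometry's own level, going from B3LYP-D3(BJ)/def2-SVP to M06-2X/6-311+G(d,p)//B3LYP-D3(BJ)/def2-SVP, in electronic energy in the gas phase, lowers the barrier, counted from the reactant at its lowest located minimum, by 2.0 kcal/mol. Likewise, going from B3LYP-D3(BJ)/def2-SVP to ωB97X-D/def2-TZVP//B3LYP-D3(BJ)/def2-SVP, in electronic energy in the gas phase, moves the barrier, counted from the reactant at its lowest located minimum, by 0.7 kcal/mol, which counts as about the same.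

Where does the step lead? The step has a reaction energy between the minima at the two ends of the path, in electronic energy at B3LYP-D3(BJ)/def2-SVP in the gas phase that comes to -7.9 kcal/mol. It also has a reaction energy between the minima at the two ends of the path, in electronic energy at ωB97M-V/def2-TZVP//B3LYP-D3(BJ)/def2-SVP in the gas phase that comes to -1.2 kcal/mol.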